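`CC(=O)OC[C:3]([C:6](C)=[CH2:5])=[N+:8]=[N-:7]`

On C3, the carbon of the diazo unit, `CC(=O)OC[C:3]([C:6](C)=[CH2:5])=[N+:8]=[N-:7]` carries an acetoxymethyl group, and its neighbour C6 carries a methyl group and the methylene end C5. The other member, `C[C:6](=[CH2:5])[C:3](C)=[N+:8]=[N-:7]`, has a plain methyl group on C3 and is otherwise the same.

What happens to these atoms? The acetoxymethyl member closes as `CC(=O)OC[C:3]([C:6](C)=[CH2:5])=[N+:8]=[N-:7]>>CC(=O)OC[C:3]1=[C:6](C)[CH2:5][N:7]=[N:8]1`, and the methyl member closes in the same way. C5-N7 forms, C6-C3 rises to a double bond, and C5-C6 and C3-N8 drop to single bonds. The product `CC(=O)OCC1=C(C)CN=N1` has a five-membered ring with two nitrogens.

Where does the change sit relative to the new bond? C3 is bonded to C6 and N8, and these two atoms carry C5 and N7. The varied group stands on neither end of C5-N7, and next to neither end.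

What might such a remote change do? The forecaster reasoned that the electronic difference should be the useful handle. It reasoned that a group pulling density away from C3 would stabilise the diazo reactant and make it reluctant to close. It argued that the ester oxygen of the acetoxymethyl group should do this, while methyl would be mildly donating. A carbonyl oxygen might also fold toward N8 in the reactant, and the forecaster reasoned that this contact would be partly lost as the ring tightened. The forecaster reasoned that neither effect should be large because the perturbation would pass through one saturated carbon. The forecaster expected the methyl member to have the lower barrier and judged that the gap should be modest.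

Energies are given in electronic energy at ωB97M-V/def2-TZVP//B3LYP-D3(BJ)/def2-SVP in the gas phase, unless something else is named, and a barrier is counted from the reactant at its lowest located minimum. On the direction of the effect, the blind forecast that the methyl member would have the lower barrier does not hold: the barrier in electronic energy above the reactant at its lowest located minimum at ωB97M-V/def2-TZVP//B3LYP-D3(BJ)/def2-SVP in the gas phase for the methyl member, 26.0 kcal/mol, is higher than that for the acetoxymethyl member, 24.9 kcal/mol. The blind forecast of 1.5 kcal/mol for the gap by which the methyl member would lie below the other, both barriers taken in electronic energy above the reactant at its lowest located minimum at ωB97M-V/def2-TZVP//B3LYP-D3(BJ)/def2-SVP in the gas phase, came out 2.6 kcal/mol too large.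

What does the change on C3 do to the barrier? With the acetoxymethyl group on C3 in place of the methyl group, the barrier in electronic energy above the reactant at its lowest located minimum at ωB97M-V/def2-TZVP//B3LYP-D3(BJ)/def2-SVP in the gas phase of the acetoxymethyl member lies 1.1 kcal/mol below that of the methyl member.

What do the two saddle points look like? The bond orders are of Wiberg's kind, in the IAO basis and the charges are IAO charges, at B3LYP-D3(BJ)/def2-SVP. The transition state is early in both members. The bond to ask about is the new one, C5-N7, along with the atoms at its two ends. The two members are about the same in the share of its change in bond order that C5-N7 has made, the charge on C5 and the charge on N7, all at the transition state.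

Where does the step end? Both members end at the closed ring, and the reaction energy in electronic energy between the separate, relaxed molecules of the two sides at ωB97M-V/def2-TZVP//B3LYP-D3(BJ)/def2-SVP in the gas phase for the methyl member, -16.3 kcal/mol, and that for the acetoxymethyl member, -15.9 kcal/mol, are about the same.

What do the two barriers look like at the level of the geometries? There, the barrier in electronic energy above the reactant at its lowest located minimum at B3LYP-D3(BJ)/def2-SVP in the gas phase for the acetoxymethyl member, 24.4 kcal/mol, is lower than that for the methyl member, 25.7 kcal/mol.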